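What has to be known about `c1cccc2C(C([NH:9][CH2:5]C(OCC)=O)=CC(=O)c12)=O.C1([N:3]([O:1])C(=O)c2ccccc12)=O>>O=C1c2c(C(=O)C=C1[NH:9][CH:5]C(=O)OCC)cccc2.c12c(C(=O)[N:3]([OH:1])C2=O)cccc1`? The forecaster thought of the carbon radical that would remain at C5. It reasoned that the ester group and N9 on that carbon should both stabilise this radical. It expected the radical to delocalise over N9 and into the conjugated quinone system, though the lone pair of N9 would be partly drawn into the quinone. The forecaster concluded that the C5-H5 bond should be unusually weak. It judged the new oxygen-hydrogen bond moderately strong, and it expected the step to release energy.

What, then, should the barrier be? The forecaster pictured the abstracting oxygen as electrophilic. It argued that the ester group and the electron-poor quinone would reduce the hydridic character of H5. It reasoned that this polar mismatch would keep the barrier from being very low. It assumed an intrinsic barrier for hydrogen transfers to this kind of radical, and it expected the energy released to lower that barrier moderately. It reasoned that the lost zero-point energy of the stretching mode would lower the barrier and that a tight transition state would raise it slightly. The forecaster concluded that these two effects should roughly cancel.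

And the transition state? The forecaster expected it to be somewhat early, given the energy released. It reasoned that oxygen-hydrogen distances should be intrinsically shorter than carbon-hydrogen ones. It expected C5-H5 to be the longer of the two there.

This is a hydrogen atom transfer to the phthalimide N-oxyl radical. A neural network potential named OrbMol v2 produced both energies and geometries. The potential imitates ωB97M-V with def2-TZVPD. Each electronic energy holds a correction from a small network taught on similar steps at the potential's target DFT level. Before any energy can be read, one convention is needed: gas-phase free energy (1 atm, 298 K, Grimme's treatment of low modes) is meant, counted from the two partners' complex.

What is the barrier, then? The step faces a 16.9 kcal/mol barrier. The blind guess of 11.0 kcal/mol for the barrier ended up 5.9 kcal/mol too low. The barrier starts from one conformer and arrangement of the partners, and a lower one may exist.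

What separates reactants and products in energy? The balance is a -0.6 kcal/mol reaction energy, from start to end of the path, with the products together as one complex.

What happens beside the transferring hydrogen? The three pictures of the bond between C5 and N9 give C5-N9 measuring 1.45 Å at the reactant end, a C5-N9 distance of 1.39 Å at the saddle point and a C5-N9 distance of 1.35 Å at the end of the path. On O1, the bond to N3 shows N3-O1 measuring 1.25 Å at the path's reactant end, an N3-O1 distance of 1.31 Å in the transition state and an N3-O1 distance of 1.37 Å at the path's product end.

How far has H5 left C5 at the transition state? The reactant has a C5-H5 separation of 1.09 Å at the start of the path, beside C5-H5 at 1.27 Å at the transition state. The forecast of 1.29 Å for C5-H5 ended up 0.02 Å too long.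

How close has H5 come to O1? The product has H5-O1 of length 0.97 Å at the product end of the path, beside H5-O1 at 1.29 Å at the transition state. The guess of 1.23 Å for H5-O1 ended up 0.06 Å too short. Thermal terms were taken from the potential without the correction.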